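What could the forecaster see? It could see the structures, the bonds that change, the level and the medium. What lay hidden from it? Every number of the calculation. So the honest start is the drawing, and the step as drawn is `Cc1ccc([C:6](=[O:9])[CH:8]=[C:7]=[O:5])cc1.[CH2:3]=[O:4]>>Cc1ccc([C:6]2=[CH:8][C:7](=[O:5])[O:4][CH2:3][O:9]2)cc1`. The step drawn here, read from left to right, is a [4+2] cycloaddition of an alpha-oxoketene with a carbonyl compound to a 1,3-dioxin-4-one. Partner A is `Cc1ccc([C:6](=[O:9])[CH:8]=[C:7]=[O:5])cc1`, which bears O5, C6, C7, C8 and O9, and partner B is `[CH2:3]=[O:4]`, which bears C3 and O4. The product carries a six-membered ring. Two bonds form in the drawing, O9-C3 and C7-O4. In the same drawing C6-C8 rises to a double bond, while O9-C6, C8-C7 and C3-O4 each drop to a single bond.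

What can be reasoned from that alone? The forecaster reasoned that the two ends of the reacting system were very unequal. It thought the ketene carbon C7 strongly electrophilic. The lone pair of O4 should begin its attack there ahead of anything else. The forecaster judged O9 a weak nucleophile, and it reasoned that C3 would become a good partner only once O4 had donated its lone pair. C7-O4 should therefore be short at the transition state, and O9-C3 should still be long. The forecaster argued that a reactive ketene carbon and a stable closed ring should place the transition state early on the path. The forecaster reasoned that bringing two molecules together should add an entropic penalty to the electronic barrier.

What has to be known, then, is where each new bond stands at the saddle point. The optimised structure has C7-O4 at 2.19 Å at the transition state. The forecast of 1.80 Å for C7-O4 came out 0.39 Å too short. For scale, the path ends with C7-O4 at 1.39 Å at the product end of the path.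

The second new bond needs the same check. Here the computed saddle point has O9-C3 at 2.19 Å at the transition state. The forecast of 2.40 Å for O9-C3 came out 0.21 Å too long. The path closes with O9-C3 at 1.42 Å at the product end of the path.

A distance by itself leaves open how much of a bond exists. That question needs another measure, and the bond orders are of Wiberg's kind, in the IAO basis and the charges are IAO charges, at B3LYP-D3(BJ)/def2-SVP. The saddle point carries a C7-O4 bond order of 0.15 at the transition state and an O9-C3 bond order of 0.17. How far has each new bond come? C7-O4 has covered 15% of the way to its product bond order, and O9-C3 has covered 15% of the way to its product bond order. Over both bonds, on average the two forming bonds stand at 15% of their change in bond order. The blind forecast that the transition state would be early holds: this is an early transition state.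

Is there a break anywhere along the way? Along the path the bonds change in one stage. The two forming bonds give a synchronicity of 0.99 at the transition state.

And the bonds already present in the partners? In the calculation the saddle point has a C6-C8 bond order of 1.15 at the transition state, an O9-C6 bond order of 1.63 and a C8-C7 bond order of 1.50. Beside them stand a C3-O4 bond order of 1.78 and a C7-O5 bond order of 2.07.

How much charge has passed from one molecule to the other? The saddle point holds a net charge of 0.00 e on partner A at the transition state and a net charge of 0.00 e on partner B at the transition state.

What does it cost to bring the molecules into this shape? Any answer needs a convention first: unless something else is named, an energy here is a free energy (low modes after Grimme, 1 M) at M06-2X/def2-TZVP on geometries from B3LYP-D3(BJ)/def2-SVP in the gas phase, and a barrier is counted from the separated molecules. Partner A needs 9.7 kcal/mol of electronic energy to distort partner A into its transition-state shape at B3LYP-D3(BJ)/def2-SVP in the gas phase. Partner B needs 1.1 kcal/mol of electronic energy to distort partner B into its transition-state shape at B3LYP-D3(BJ)/def2-SVP in the gas phase. Against these stands an electronic interaction energy of -12.8 kcal/mol between the two distorted partners at the transition state at B3LYP-D3(BJ)/def2-SVP in the gas phase.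

And the frontier orbitals of the two partners? The gap from the HOMO of partner A to the LUMO of partner B at B3LYP-D3(BJ)/def2-SVP, 5.7 eV, and the gap from the HOMO of partner B to the LUMO of partner A at B3LYP-D3(BJ)/def2-SVP, 5.6 eV, are about the same.

How do the two ends of the reaction compare? The calculation gives a -20.6 kcal/mol reaction energy in free energy (low modes after Grimme, 1 M) between the separate, relaxed molecules of the two sides at M06-2X/def2-TZVP//B3LYP-D3(BJ)/def2-SVP in the gas phase.

One question remains open: how high is the pass itself? The computed path carries a 15.9 kcal/mol barrier in free energy (low modes after Grimme, 1 M) above the separated molecules at M06-2X/def2-TZVP//B3LYP-D3(BJ)/def2-SVP in the gas phase. The blind forecast of 22.0 kcal/mol for the barrier in free energy (low modes after Grimme, 1 M) above the separated molecules at M06-2X/def2-TZVP//B3LYP-D3(BJ)/def2-SVP in the gas phase came out 6.1 kcal/mol too high.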